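Student: Can you walk me along this reaction, starting from the closed ring?

Tutor: Yes. We start at the reactant end of the path, where the ring is closed. The reaction is `O=[N+]([O-])c1cccc(-c2cccc(-[c:1]3[o:7][c:4](=O)[s:5][n:6]3)c2)c1>>O=[C:4]=[O:7].O=[N+]([O-])c1cccc(-c2cccc([C:1]#[N+:6][S-:5])c2)c1`. The step drawn here, read from left to right, is a loss of carbon dioxide from a 1,3,4-oxathiazol-2-one to a nitrile sulfide.

Read the left side atom by atom. C1, O7, C4, S5 and N6 make up a five-membered ring. O7 links C1 to C4, S5 links C4 to N6, and N6 closes the ring back onto C1. C4 also carries an oxygen outside the ring, as a carbonyl group. C1 carries a benzene ring, and that ring carries a second benzene ring with a nitro group.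

Now read the right side. C4 and O7 have left with the carbonyl oxygen as carbon dioxide, while C1, N6 and S5 stay on the aryl part as an open chain, with a formal plus charge on N6 and a formal minus charge on S5. The two benzene rings and the nitro group are drawn alike on both sides. Two bonds break: C1-O7 and S5-C4. C4-O7 rises to a double bond in the carbon dioxide. C1-N6 is drawn as a triple bond in the nitrile sulfide.

To follow these bonds we need two conventions. Energies are given in electronic energy at B3LYP-D3(BJ)/def2-SVP in the gas phase, unless something else is named, and a barrier is counted from the minimum at the reactant end of the path. Bond orders are Wiberg bond orders in the IAO basis.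

Now look at C1-O7 and S5-C4: at 27% of the stretch of the path in which the bonds change the electronic energy at B3LYP-D3(BJ)/def2-SVP in the gas phase is 26.6 kcal/mol above the minimum at the reactant end of the path, with C1-O7 at 1.79 Å (bond order 0.61), S5-C4 at 2.01 Å (0.77). The path runs in one stage. Where along the breaking of C1-O7 and S5-C4 does the transition state lie? The transition state comes at 48% of the stretch of the path in which the bonds change. The two breaking bonds have made 62% of their change in bond order at the transition state, on average: by that measure (under 40% early, over 60% late) it is late; where it lies on the way, in per cent of the stretch, is another measure. How high is that transition state? The path shows a barrier in electronic energy above the minimum at the reactant end of the path at B3LYP-D3(BJ)/def2-SVP in the gas phase that comes to 34.0 kcal/mol. Right beside it stands a barrier in electronic energy above the minimum at the reactant end of the path at ωB97M-V/def2-TZVP//B3LYP-D3(BJ)/def2-SVP in the gas phase that comes to 41.5 kcal/mol.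

Look once more at C1-O7 and S5-C4: at 49% of the stretch of the path in which the bonds change the electronic energy at B3LYP-D3(BJ)/def2-SVP in the gas phase is 34.0 kcal/mol above the minimum at the reactant end of the path, with C1-O7 at 2.06 Å (bond order 0.25), S5-C4 at 2.20 Å (0.51). The point at 49% of that stretch is not the path's end: its energy stands 25.5 kcal/mol above the minimum at the product end of the path. The calculation finds an 8.5 kcal/mol reaction energy in electronic energy between the minima at the two ends of the path at B3LYP-D3(BJ)/def2-SVP in the gas phase.

Do C1-O7 and S5-C4 change together, or one after the other? Along the path C1-O7 changes before S5-C4. For each bond on its own, C1-O7 is half changed at 32% of the stretch of the path in which the bonds change, and S5-C4 is half changed at 49% of that stretch. At the transition state, which of the two has moved further? At the transition state, S5-C4 is less advanced than C1-O7. This step's reaction energy is better taken from ωB97M-V/def2-TZVP, which on the same geometries gives +17.6 kcal/mol.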